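Question: the nitrile oxide `N#C[C:2]#[N+:5][O-:6]` and the alkene `C/[CH:7]=[CH:9]\C#N` can join in two orientations; what separates the two paths, and what do the computed barriers say about them?

Both paths start from the same two molecules and both close a ring of five members. The nitrile oxide offers two ends, C2 and O6, with N5 between them. The alkene offers two ends as well: C7 bears the methyl group and C9 bears the cyano group. The fork lies in which end meets which. On the cyano-bearing carbon at oxygen path, C2-C7 forms and O6-C9 forms, giving `C[C@@H:7]1[C:2](C#N)=[N:5][O:6][C@@H:9]1C#N`. On the cyano-bearing carbon at carbon path, C2-C9 forms and O6-C7 forms, giving `C[C@@H:7]1[O:6][N:5]=[C:2](C#N)[C@@H:9]1C#N`. The remaining bookkeeping is shared. C2-N5 is drawn triple in the nitrile oxide and double in either ring, and the link between C7 and C9 is drawn double in the alkene and single in either ring. In each transition state the reacting atoms form a ring of five atoms.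

Three questions are open. How far have the new bonds come at each transition state? How is the charge spread over the reacting atoms in each? How high is each barrier from the common zero?

A convention comes before the bonds: by bond order is meant the Wiberg bond order in the IAO basis, by charge the IAO charge, at B3LYP-D3(BJ)/def2-SVP. As for the position of the saddle points along the change, the transition state is early in both paths. On the path that brings the cyano-bearing carbon to oxygen, C2-C7 stands at 33% of its change in bond order at the transition state of the cyano-bearing carbon at oxygen path, while O6-C9 stands at 21% of its change in bond order. On the path that brings the cyano-bearing carbon to carbon, C2-C9 stands at 29% of its change in bond order at the transition state of the cyano-bearing carbon at carbon path, and O6-C7 stands at 27% of its change in bond order.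

Now the charges, beginning with the two alkene carbons. The transition state of the cyano-bearing carbon at oxygen path carries -0.09 e on C7 at the transition state of the cyano-bearing carbon at oxygen path and -0.16 e on C9. Its rival carries -0.21 e on C9 at the transition state of the cyano-bearing carbon at carbon path and -0.03 e on C7. The two ends of the nitrile oxide can be set side by side across the paths. For the carbon end, the charge on C2 at the transition state of the cyano-bearing carbon at carbon path, 0.01 e, is more positive than that at the transition state of the cyano-bearing carbon at oxygen path, -0.02 e. For the oxygen end, the charge on O6 at the transition state of the cyano-bearing carbon at oxygen path, -0.23 e, is more positive than that at the transition state of the cyano-bearing carbon at carbon path, -0.26 e.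

The energies need their convention too: unless something else is named, an energy here is an electronic energy at ωB97M-V/def2-TZVP on geometries from B3LYP-D3(BJ)/def2-SVP in the gas phase, and a barrier is counted from the separated molecules. Where does each ring end up relative to the separate molecules? According to the calculation, the reaction energy in electronic energy between the separate, relaxed molecules of the two sides at ωB97M-V/def2-TZVP//B3LYP-D3(BJ)/def2-SVP in the gas phase on the cyano-bearing carbon at carbon path, -45.1 kcal/mol, is lower than that on the cyano-bearing carbon at oxygen path, -43.4 kcal/mol. How high is the saddle point in each orientation? On that point, the barrier in electronic energy above the separated molecules at ωB97M-V/def2-TZVP//B3LYP-D3(BJ)/def2-SVP in the gas phase on the cyano-bearing carbon at oxygen path, 15.7 kcal/mol, and that on the cyano-bearing carbon at carbon path, 14.9 kcal/mol, are about the same. Stated as a gap, the barrier in electronic energy above the separated molecules at ωB97M-V/def2-TZVP//B3LYP-D3(BJ)/def2-SVP in the gas phase of the cyano-bearing carbon at carbon path and that of the cyano-bearing carbon at oxygen path lie 0.8 kcal/mol apart, which counts as about the same. What do the barriers look like at the level of the geometries themselves? There, the barrier in electronic energy above the separated molecules at B3LYP-D3(BJ)/def2-SVP in the gas phase on the cyano-bearing carbon at oxygen path, 11.8 kcal/mol, and that on the cyano-bearing carbon at carbon path, 12.2 kcal/mol, are about the same.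

The verdict on the fork is this: the cyano-bearing carbon at carbon path and the cyano-bearing carbon at oxygen path lie too close to name a winner.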